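The groups around the reacting atoms can be read off `c1(C(N)=O)c([c:3]cc(c1)Cl)N(C(C#Cc1ccccc1)=O)C[CH:1]=[CH2:8]>>[CH2:8]1[c:3]2cc(cc(C(=O)N)c2N(C[CH:1]1)C(=O)C#Cc1ccccc1)Cl`. C3 is the radical carbon of the aryl ring, and it sits next to the ring carbon that bears the nitrogen. That nitrogen carries an allyl group, with C1 as the inner alkene carbon and C8 as the terminal methylene. It also carries an acyl group that bears a carbon-carbon triple bond and a phenyl ring. A carboxamide group and a chlorine sit elsewhere on the aryl ring.

Which bonds change? C8-C3 forms, and C8-C1 becomes single. In the product the radical sits on C1.

What happens here is a closure of a six-membered ring by an aryl radical on an allyl group.

What could be foreseen from the structures? The forecaster reasoned that an aryl radical would be very reactive. It reasoned that trading a pi bond for a carbon-carbon single bond would be strongly exothermic, and it judged that this should hold the barrier down. The forecaster expected the short tether to make it hard for the radical orbital to reach C8 at a good angle, which should add cost. It thought that rotating into the cyclization geometry would add a little more. Because the transition state should be early, the forming bond should remain long.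

How far apart are the two carbons at the transition state? The reactant has C8-C1 measuring 1.32 Å at the start of the path. The optimised saddle point shows C8-C3 of length 2.33 Å in the transition structure, beside C8-C1 measuring 1.35 Å in the transition state. The guess of 2.30 Å for C8-C3 proved 0.03 Å too short.

How large is the barrier? Numbers mean gas-phase electronic energy, measured from the minimum at the start of the path. The origin of both energies and geometries is OrbMol v2, a neural network potential. The computation finds a barrier of 4.7 kcal/mol. The blind forecast of 8.0 kcal/mol for the barrier lay 3.3 kcal/mol too high. The path was followed from one initial conformer.

What does the product look like, and where does the energy finish? The optimised product has C8-C3 at 1.51 Å at the end of the path, beside a C8-C1 distance of 1.49 Å at the product end of the path. For the whole step there is a -39.4 kcal/mol reaction energy between the path's two minima. The potential stands in for ωB97M-V/def2-TZVPD.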